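`CO/[C:6](=[CH:9]/[CH:1]=[N:2]/C)[CH3:5]>>CO[C:6](/[CH:9]=[CH:1]\[NH:2]C)=[CH2:5]`

`C/[N:2]=[CH:1]/[CH:9]=[C:6](/c1cccc([N+](=O)[O-])c1)[CH3:5]>>C[NH:2]/[CH:1]=[CH:9]\[C:6](c1cccc([N+](=O)[O-])c1)=[CH2:5]`

One class holds both reactions shown: taken from left to right as drawn, either one is a [1,5] sigmatropic shift of hydrogen from a methyl group, cis to the imine carbon and facing the lone pair of nitrogen, to the nitrogen of a 1-azadiene, giving a dienamine.

The methoxy member and the 3-nitrophenyl member share one reacting chain, C5, C6, C9, C1 and N2, and in both the hydrogen H5 changes its partner. On the left-hand side of each reaction stands an open-chain imine. N2 carries a methyl group and is double-bonded to C1, C1 is singly bonded to C9, and C9 is double-bonded to C6. C6 carries the methyl carbon C5, which holds H5. On the right-hand side stands the dienamine, with a methylene end at C5 and an amine nitrogen at N2.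

The right-hand side has the H5-N2 bond, which the left-hand side lacks, and H5-C5 is gone. C5-C6 rises to a double bond, C9-C1 rises to a double bond, C6-C9 drops to a single bond, and C1-N2 drops to a single bond.

The one group changed from member to member sits on C6 on both sides of the reaction, and C6 is itself an atom whose bonds change. In the methoxy member, C6 carries the oxygen of the methoxy group. In the 3-nitrophenyl member, C6 carries a carbon of a benzene ring. The nitro group stands further off on that ring, with one ring carbon between its own carbon and the carbon bound to C6.

Reaction energies are ranked with their signs, the more negative being the lower, and not ranked at 1.0 kcal/mol or less apart; the same structures, those optimised at B3LYP-D3(BJ)/def2-SVP, are used at both levels; what is compared throughout is the electronic reaction energy in the gas phase; both reaction energies are defined alike: the difference between the reactant and the product, each at its lowest located minimum, with the left-hand side subtracted.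

For the reaction energy at B3LYP-D3(BJ)/def2-SVP the calculation returns 2.4 kcal/mol for the methoxy member and 2.0 kcal/mol for the 3-nitrophenyl member; with a difference of 0.4 kcal/mol no lower member is named.

The reaction energies at ωB97M-V/def2-TZVP are 4.8 kcal/mol (the methoxy member) and 1.7 kcal/mol (the 3-nitrophenyl member): the 3-nitrophenyl member is lower in reaction energy by 3.1 kcal/mol.

The 3-nitrophenyl member's reaction energy less the methoxy member's equals the energy of an exchange on paper, in which the 3-nitrophenyl member's reaction runs forwards and the methoxy member's backwards.

On going from B3LYP-D3(BJ)/def2-SVP to ωB97M-V/def2-TZVP the reaction energy of the methoxy member shifts by +2.4 kcal/mol, the one of the 3-nitrophenyl member by -0.3 kcal/mol; the difference reads -0.4 kcal/mol at B3LYP-D3(BJ)/def2-SVP and -3.1 kcal/mol at ωB97M-V/def2-TZVP and so changes by 2.7 kcal/mol.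

For 163 counted pairs from 135 reactions of the class, a pair's difference changes by a median of 0.7 kcal/mol, against 0.9 kcal/mol for a reaction energy alone, both as sizes; in eight pairs out of ten the change is 1.6 kcal/mol or less; a lower member can be named at B3LYP-D3(BJ)/def2-SVP in 108 pairs: at ωB97M-V/def2-TZVP the same member is lower in 87, the other in 3, and the call is too close in 18; the pairs counted for the class include this pair.

Given a further pair from this class, carry the difference at B3LYP-D3(BJ)/def2-SVP over unchanged; eight times out of ten the difference at ωB97M-V/def2-TZVP lies within 1.6 kcal/mol of that; in 87 of the 108 ranked pairs the lower member stays the same; single reaction energies are shifted more, but less than twice as much: 0.9 kcal/mol against 0.7 kcal/mol in the median; agreement between the two settings is counted; the accuracy of either level is a separate matter.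

In this pair the difference changes by 2.7 kcal/mol, outside the rule's 1.6 kcal/mol; the call is too close at B3LYP-D3(BJ)/def2-SVP; at ωB97M-V/def2-TZVP the lower reaction energy belongs to the 3-nitrophenyl member.

How often such an estimate holds was counted on some computed cases of the class; for further cases it may hold less often.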